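How does this nitrile oxide join onto this imine, and what happens to the bonds on the way?

Let us take it slowly and begin with the drawing. Here is the step as written: `C[C:8]#[N+:2][O-:3].FC(F)(F)[N:4]=[CH2:1]>>C[C:8]1=[N:2][O:3][CH2:1][N:4]1C(F)(F)F`.

Look at the left-hand molecule. C8 carries a methyl group and is triple-bonded to N2. N2 bears a positive formal charge, and its neighbour O3 bears a negative one. Now the other molecule. N4 carries the trifluoromethyl group and is double-bonded to C1, a methylene end with two hydrogens and no other substituent.

Then read the right-hand side. C8 now has a bond to N4, and O3 has a bond to C1. So two bonds form, C8-N4 and O3-C1, and the atoms C8, N2, O3, C1 and N4 close into a ring of five atoms. Walk around that ring: C1 lies between O3 and N4, C8 lies between N2 and N4, and N4 is the ring atom joined to both carbons. N4-C1 drops to a single bond. C8-N2, triple on the left, is drawn double on the right, and the formal charges on N2 and O3 are gone. The methyl group stays on C8 and the trifluoromethyl group stays on N4.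

The step drawn here, read from left to right, is a 1,3-dipolar cycloaddition of a nitrile oxide to an imine.

The heights along the path and the timing of the bonds have to come from the calculation, and two conventions go with it. In what comes, charges are IAO charges and bond orders are Wiberg bond orders in the IAO basis. And energies are given in electronic energy at B3LYP-D3(BJ)/def2-SVP in the gas phase, unless something else is named, and a barrier is counted from the complex of the two partners.

Now keep your eye on the pairs that have to meet, C8 with N4 and O3 with C1. At 2% of the stretch of the path in which the bonds change the electronic energy at B3LYP-D3(BJ)/def2-SVP in the gas phase is 5.9 kcal/mol above the complex of the two partners, with C8-N4 at 2.56 Å (bond order 0.04), O3-C1 at 2.41 Å (0.10).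

Where does the transition state lie? The transition state comes at 37% of the stretch of the path in which the bonds change. Judged by how far the bond changes have come, the transition state is early. The climb to that saddle point comes out as a barrier of 13.3 kcal/mol in electronic energy above the complex of the two partners at B3LYP-D3(BJ)/def2-SVP in the gas phase. Right beside it stands a barrier of 14.5 kcal/mol in electronic energy above the complex of the two partners at ωB97M-V/def2-TZVP//B3LYP-D3(BJ)/def2-SVP in the gas phase.

You may now ask about the two new bonds. Which of them, O3-C1 or C8-N4, has come further at the transition state? At the transition state, O3-C1 and C8-N4 are about equally far along. And across the whole stretch, do they change together or one after the other? Along the path O3-C1 and C8-N4 change together. O3-C1 is half changed at 52% of the stretch of the path in which the bonds change, and C8-N4 is half changed at 53% of that stretch. Along the path the bonds change in one stage.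

Now go back to C8 and N4, and to O3 and C1, the atoms of the ring that is closing. At 76% of the stretch of the path in which the bonds change the electronic energy at B3LYP-D3(BJ)/def2-SVP in the gas phase is 10.3 kcal/mol below the complex of the two partners, with C8-N4 at 1.67 Å (bond order 0.82), O3-C1 at 1.68 Å (0.77). At 76% of that stretch the path is not yet at its end: the energy there lies 22.3 kcal/mol above the minimum at the product end of the path. The step as a whole has a reaction energy of -32.6 kcal/mol in electronic energy between the minima at the two ends of the path at B3LYP-D3(BJ)/def2-SVP in the gas phase.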